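Two carbonyl groups stand next to each other in the reactant, and each one carries a nitrogen: `CN[C:3](=O)[C:2](=[O:4])[NH:8]O`. This is a diamide of oxalic acid with a different group on each nitrogen. The carbonyl carbon C3 carries a methylamino group and an oxygen that bears no label. The carbonyl carbon C2 carries O4 and N8, and N8 carries one hydrogen and a hydroxy group. The step as drawn is `CN[C:3](=O)[C:2](=[O:4])[NH:8]O>>[O+:4]#[C-:2].CN[C:3](=O)[NH:8]O`. Steps of two public data sets, computed anew, with the same pattern of forming, breaking and order-changing bonds between the same elements make up its class.

Three of the four bonds that change lie among C2, C3 and N8. C2-C3, the bond that joins the two carbonyl carbons, breaks. N8-C2, the amide bond on the hydroxy side, breaks as well. N8-C3 forms, a new bond between the nitrogen with the hydroxy group and the other carbonyl carbon. The fourth bond is C2-O4, drawn double in the reactant and triple in the small product `[C-:2]#[O+:4]`, which is carbon monoxide. There C2 has O4 as its one partner, with a formal negative charge on C2 and a formal positive charge on O4. The other product, `CN[C:3](=O)[NH:8]O`, is a urea: C3 now bears N8 beside its methylamino group and its oxygen. No hydrogen changes place in the step as drawn, and the reactant and the urea carry no formal charge. Of the four labelled atoms, three form a ring at the saddle point: C2, C3 and N8. C2-O4 lies outside it.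

Electronic energies in the gas phase, barriers from the minimum at the reactant end of the path; both levels on geometries from B3LYP-D3(BJ)/def2-SVP. At M06-2X/def2-TZVP this step's barrier is 80.5 kcal/mol, at ωB97M-V/def2-TZVP 79.6 kcal/mol: a move by -0.9 kcal/mol. Among the 58 steps of its class computed alike the median move is +0.1 kcal/mol; between -0.9 kcal/mol and +0.8 kcal/mol lie eight of ten: this step lies at the lower edge of that span. Between M06-2X/def2-TZVP and ωB97M-V/def2-TZVP the class's median move is small, +0.1 kcal/mol: on a next step of this class computed alike it is the allowance that counts: 1.0 kcal/mol around the barrier at M06-2X/def2-TZVP with the median added, as in eight of ten or more of these steps. For this step too the sum came within the allowance: 80.6 kcal/mol, 1.0 kcal/mol from its barrier at ωB97M-V/def2-TZVP; without the median added the miss is 0.9 kcal/mol; this step is one of the 58 steps counted.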